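`C[C:6]#[N+:4][CH2-:3].C[C:5]#[C:8]Br`

Take the two bonds that have to be made, C6-C8 and C3-C5, and keep your eye on them in this reaction: `C[C:6]#[N+:4][CH2-:3].C[C:5]#[C:8]Br>>C[C:6]1=[N:4][CH2:3][C:5](C)=[C:8]1Br`. The step drawn here, read from left to right, is a 1,3-dipolar cycloaddition of a nitrile ylide to an alkyne.

What do you have on the left? One molecule, `C[C:6]#[N+:4][CH2-:3]`, is the nitrile ylide, and its reacting chain runs through C6, N4 and C3. C6 carries a methyl group and is drawn with a triple bond to N4. N4 bears the formal positive charge. C3 is a methylene end, joined to N4 by a single bond, and it bears the formal negative charge.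

And the partner? `C[C:5]#[C:8]Br` is the alkyne, with a triple bond between C5 and C8. C5 carries a methyl group, and C8 carries a bromine atom. You see no formal charge anywhere in this molecule.

Which end meets which? Read the labels. C6-C8 forms between the methyl-bearing carbon of the ylide and the bromine-bearing carbon of the alkyne. C3-C5 closes between the methylene end of the ylide and the methyl-bearing carbon of the alkyne. What becomes of the alkyne's triple bond? C8-C5 drops to a double bond.

What is new on the right? The product `C[C:6]1=[N:4][CH2:3][C:5](C)=[C:8]1Br` is a five-membered ring of C6, N4, C3, C5 and C8, drawn with no formal charges. N4 now has a double bond to C6, and C3 now sits between N4 and C5 as the ring's methylene carbon.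

On geometries from B3LYP-D3(BJ)/def2-SVP throughout: electronic energies in the gas phase, with barriers from the separated molecules. +3.0 kcal/mol: by so much this step's barrier moves from B3LYP-D3(BJ)/def2-SVP, 6.1 kcal/mol, to ωB97M-V/def2-TZVP, 9.1 kcal/mol. Among the 50 steps of its class computed alike the median move is +2.9 kcal/mol; between +2.4 kcal/mol and +4.6 kcal/mol lie eight of ten: this step lies inside that span. Add the class's median to a barrier at B3LYP-D3(BJ)/def2-SVP: in eight of ten or more of these steps the sum lay within 1.7 kcal/mol of the barrier at ωB97M-V/def2-TZVP; on a next step of the class allow for as much. For this step the sum is 9.0 kcal/mol and the barrier at ωB97M-V/def2-TZVP 9.1 kcal/mol: 0.1 kcal/mol apart, within the allowance; without the median added the miss is 3.0 kcal/mol; this step is one of the 50 steps counted.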